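Exam question: for the two cumulenes drawn below, which bonds change, in what sequence do they change, and how high is the barrier?

The reaction as drawn is `C=[C:9]=[O:2].O=[C:5]=[C:3](Cl)Cl>>C=[C:9]1[O:2][C:5](=O)[C:3]1(Cl)Cl`. The unsubstituted partner has C9 in its centre, with a methylene end on one side and O2 double-bonded on the other. The second partner has C5 in its centre, double-bonded to its own oxygen and to C3, and C3 carries two chlorine atoms. As drawn, from left to right, this step is a [2+2] cycloaddition of two ketenes to a 4-alkylidene beta-lactone (the diketene type). The drawn product holds a four-membered ring with an exocyclic methylene group and a carbonyl group. Its ring atoms are C3, C9, O2 and C5: the methylene end stays on C9, the carbonyl oxygen stays on C5, and both chlorines stay on C3. Two bonds form, C3-C9 and C5-O2. Nothing breaks as drawn. C3-C5 drops to a single bond, and C9-O2 drops to a single bond.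

From the structures one would expect a polar path with the two new bonds out of step. The forecaster reasoned that the central carbon of a ketene should be electrophilic and that C9 should be the most accessible such centre. It reasoned that the two chlorines would stabilise negative character on C3, which would make C3 the nucleophilic end. The forecaster expected C3-C9 to form first, and it expected that attack to push electron density onto O2. The forecaster pictured O2 then closing onto C5 in a distinct second stage behind the saddle point. A two-stage path should be the result. It expected the saddle point to sit in the central part of the path. The forecaster reasoned that both cumulenes would have to lose pi bonding and bend, and it expected the four-membered ring to add to the cost. The forecaster thought that help from the chlorines would lower the barrier somewhat.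

Now the path, from the reactant end. Two things are asked of it: where the saddle point lies and how the two new bonds share the change. What follows is electronic energy at B3LYP-D3(BJ)/def2-SVP in the gas phase wherever nothing else is named, with each barrier counted from the complex of the two partners. Bond orders are Wiberg bond orders in the IAO basis and charges are IAO charges. The two forming contacts are what to read in the molecule near the start of the stretch: at 1% of the stretch of the path in which the bonds change the electronic energy at B3LYP-D3(BJ)/def2-SVP in the gas phase is 12.0 kcal/mol above the complex of the two partners, with C3-C9 at 2.38 Å (bond order 0.09), C5-O2 at 2.73 Å (0.02).

Where does the transition state lie? The transition state comes at 31% of the stretch of the path in which the bonds change. The blind forecast that the transition state would be central does not hold: judged by how far the bond changes have come, the transition state is early. In the calculation the saddle point carries a barrier in electronic energy above the complex of the two partners at B3LYP-D3(BJ)/def2-SVP in the gas phase that comes to 26.9 kcal/mol. Right beside it stands a barrier in electronic energy above the complex of the two partners at ωB97M-V/def2-TZVP//B3LYP-D3(BJ)/def2-SVP in the gas phase that comes to 28.1 kcal/mol. On its height, the blind forecast of 25.0 kcal/mol for the barrier in electronic energy above the complex of the two partners at B3LYP-D3(BJ)/def2-SVP in the gas phase came out 1.9 kcal/mol too low, which counts as a hit.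

How do the two new bonds stand at that saddle point? At the transition state, C5-O2 is less advanced than C3-C9. Do the two bonds change together or one after the other? C3-C9 reaches half of its change at 28% of the stretch of the path in which the bonds change. C5-O2 reaches half of its change at 69% of that stretch. Concerning the sequence, the blind forecast that C3-C9 would change before C5-O2 along the path holds: along the path C5-O2 lags behind C3-C9. And the shape of the path? The forecast that the path would run in two stages does not hold: the path runs in one stage.

Past the saddle point the same two contacts are again the place to look: at 75% of the stretch of the path in which the bonds change the electronic energy at B3LYP-D3(BJ)/def2-SVP in the gas phase is 6.4 kcal/mol above the complex of the two partners, with C3-C9 at 1.52 Å (bond order 0.93), C5-O2 at 1.83 Å (0.57). At 75% of that stretch the path is not yet at its end: the energy there lies 35.3 kcal/mol above the minimum at the product end of the path. The calculation gives a reaction energy of -28.9 kcal/mol in electronic energy between the minima at the two ends of the path at B3LYP-D3(BJ)/def2-SVP in the gas phase.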